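In `C/[CH:2]=[CH:9]/[CH:3]=[CH:8]\[C:6](c1cccnc1)=[C:5]=O>>C[C@@H:2]1[CH:9]=[CH:3][CH:8]=[C:6](c2cccnc2)[C:5]1=O`, a methyl group sits on C2 and a pyridine ring, joined through the ring carbon beta to its nitrogen, sits on C6, the neighbour of the carbonyl carbon C5. The step drawn here, read from left to right, is a six-electron ring closure of a dienylketene to a cyclohexa-2,4-dienone. The reactant is an open-chain ketene: C5 carries oxygen and is doubly bonded to C6, and the chain runs on from C6 through C8, C3 and C9 to C2, with the alkene between C3 and C8 drawn cis and the alkene between C2 and C9 drawn trans. The product is a six-membered cyclic ketone whose ring atoms are C2, C9, C3, C8, C6 and C5, with the oxygen on C5. One new bond, C5-C2, closes that ring. C6-C8 rises to a double bond, and C3-C9 rises to a double bond. C5-C6 drops to a single bond, C8-C3 drops to a single bond, and C9-C2 drops to a single bond. No pair of atoms bonded in the reactant comes apart. In the product, C2 is a stereocentre, drawn as a single enantiomer and bonded to its hydrogen, its methyl group, C9 and C5. By reaction energy is meant the difference between the reactant and the product, each at its lowest located minimum; electronic energies in the gas phase are used throughout; one set of geometries, optimised at B3LYP-D3(BJ)/def2-SVP, serves both levels. This step's reaction energy reads -26.5 kcal/mol at B3LYP-D3(BJ)/def2-SVP and -22.4 kcal/mol at B3LYP-D3(BJ)/def2-TZVP, a shift of +4.1 kcal/mol. Within the class, over 127 counted steps, the median shift is +3.3 kcal/mol and eight of ten fall between +2.5 kcal/mol and +4.2 kcal/mol; among those counted, this step lies inside that span. For a further step of this class, the reaction energy at B3LYP-D3(BJ)/def2-TZVP is estimated as the one at B3LYP-D3(BJ)/def2-SVP plus 3.3 kcal/mol; 0.9 kcal/mol is the margin, as far as that span reaches from the median; it is the shift's spread that the margin measures: how near either level comes to the true value is another matter. Applied to this step, the rule turns -26.5 kcal/mol into -23.2 kcal/mol (plus 3.3 kcal/mol), against -22.4 kcal/mol at B3LYP-D3(BJ)/def2-TZVP, 0.8 kcal/mol away, inside the margin.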